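`c1ccc([C:7]([CH:1]=[C:2]=[O:10])=[O:3])cc1.Cl[C:5]#[CH:9]`

If the group on C5 of this alkyne changes from chloro to methoxy, what happens to the barrier and to the transition state?

Start with the chloro reaction as drawn: `c1ccc([C:7]([CH:1]=[C:2]=[O:10])=[O:3])cc1.Cl[C:5]#[CH:9]>>Cl[c:5]1[o:3][c:7](-c2ccccc2)[cH:1][c:2](=[O:10])[cH:9]1`. In `[O:10]=[C:2]=[CH:1][C:7](=[O:3])c1ccccc1`, O3 is the carbonyl oxygen on C7. C7 also carries the phenyl ring and is joined to C1, and C1 is double-bonded to C2, which is double-bonded to O10. The alkyne `[CH:9]#[C:5]Cl` has the chloro group on C5, while C9 carries only hydrogen. The methoxy member uses `[CH:9]#[C:5]OC` and is otherwise the same. So the varied group stands directly on an atom that gains a bond: O3-C5 forms at C5, and C2-C9 forms at its neighbour C9. Two new bonds join the molecules, and the drawn product `O=c1cc(Cl)oc(-c2ccccc2)c1` has a six-membered ring.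

What might one foresee from these drawings alone? The forecaster reasoned that C2 would be the most electrophilic site on the ketene side. It reasoned that a lone pair on the group at C5 would push density onto C9. The methoxy oxygen was thought to do this strongly. The forecaster judged that chlorine would donate only weakly and that its inductive pull would offset the donation. It also expected the oxygen lone pair to steady partial cationic character at C5 better than chlorine. The forecaster concluded that the methoxy member should have the lower barrier and guessed a size for the gap.

What follows is electronic energy at ωB97M-V/def2-TZVP on geometries from B3LYP-D3(BJ)/def2-SVP in the gas phase wherever nothing else is named, with each barrier counted from the separated molecules. The blind forecast that the methoxy member would have the lower barrier holds: the barrier in electronic energy above the separated molecules at ωB97M-V/def2-TZVP//B3LYP-D3(BJ)/def2-SVP in the gas phase for the methoxy member, 9.9 kcal/mol, is lower than that for the chloro member, 22.8 kcal/mol. On the size of the gap, the blind forecast of 6.0 kcal/mol for the gap by which the methoxy member would lie below the other, both barriers taken in electronic energy above the separated molecules at ωB97M-V/def2-TZVP//B3LYP-D3(BJ)/def2-SVP in the gas phase, came out 6.9 kcal/mol too small. In the calculation, the barrier in electronic energy above the separated molecules at ωB97M-V/def2-TZVP//B3LYP-D3(BJ)/def2-SVP in the gas phase of the chloro member lies 12.9 kcal/mol above that of the methoxy member.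

Now look inside each transition state. The group stands on C5. The bond to ask about now is O3-C5. By bond order is meant the Wiberg bond order in the IAO basis, at B3LYP-D3(BJ)/def2-SVP. O3-C5 at the transition state of the methoxy member, 2.65 Å, is longer than that bond at the transition state of the chloro member, 2.27 Å. Turning from distance to progress, the share of its change in bond order that O3-C5 has made at the transition state of the methoxy member, 2%, is smaller than that at the transition state of the chloro member, 13%.

The other bond to ask about is C2-C9, at the alkyne carbon next to C5. C2-C9 at the transition state of the methoxy member, 2.10 Å, is longer than that bond at the transition state of the chloro member, 2.06 Å. For its share of the change, the share of its change in bond order that C2-C9 has made at the transition state of the methoxy member, 28%, and that at the transition state of the chloro member, 32%, are about the same.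

Now set the two bonds of each member against each other. C2-C9 is further along than O3-C5 at the transition state of the methoxy member, and at the transition state of the chloro member, C2-C9 is further along than O3-C5. On the position along the path, the transition state is early in both members.

Where does each path end? The methoxy member ends at `COc1cc(=O)cc(-c2ccccc2)o1` and the chloro member at `O=c1cc(Cl)oc(-c2ccccc2)c1`. The reaction energy in electronic energy between the separate, relaxed molecules of the two sides at ωB97M-V/def2-TZVP//B3LYP-D3(BJ)/def2-SVP in the gas phase for the chloro member, -61.9 kcal/mol, is higher than that for the methoxy member, -70.8 kcal/mol.

For a second look at the pair, the barrier in electronic energy above the separated molecules at B3LYP-D3(BJ)/def2-SVP in the gas phase for the chloro member, 15.0 kcal/mol, is higher than that for the methoxy member, 3.0 kcal/mol.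

And the O3-C5 distance at the transition state: how does it go with the barrier?

In this pair the lower barrier in electronic energy above the separated molecules at ωB97M-V/def2-TZVP//B3LYP-D3(BJ)/def2-SVP in the gas phase goes with the longer O3-C5 distance at the transition state.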